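In `F[C:2]([CH:5]=[CH2:6])=[CH2:3].O=C/[CH:1]=[CH:9]/C(F)(F)F>>O=C[C@@H:1]1[CH2:3][C:2](F)=[CH:5][CH2:6][C@H:9]1C(F)(F)F`, a fluorine atom sits on C2, next to the methylene end C3; the other methylene end, C6, is bonded to C5, which carries one hydrogen; and a formyl group and a trifluoromethyl group sit on C1 and C9 of the other reactant. As drawn, from left to right, this step is a Diels-Alder reaction. In the diene, `[CH2:6]=[CH:5][C:2](=[CH2:3])F`, C2 carries the fluorine and holds one double bond, to C3, and a single bond to C5, and the other double bond joins C5 to C6. The other reactant, `O=C/[CH:1]=[CH:9]/C(F)(F)F`, is an unsaturated aldehyde with a trans double bond between C1 and C9, each of which carries one hydrogen. Two bonds form: C6-C9 joins one end of the diene to the carbon bearing the trifluoromethyl group, and C3-C1 joins the other end to the carbon bearing the formyl group. C2-C3, C6-C5 and C9-C1 each drop to a single bond, and C5-C2 rises to a double bond. At the saddle point the reacting atoms form a ring of six atoms, and the transition state is exo, with the formyl group s-cis to the reacting C9-C1 double bond. The product, `O=C[C@@H:1]1[CH2:3][C:2](F)=[CH:5][CH2:6][C@H:9]1C(F)(F)F`, holds a six-membered carbon ring closed by the new bonds C6-C9 and C3-C1; its ring double bond, C5-C2, has the fluorine on C2, and the adjacent ring atoms C1 and C9 are stereocentres bearing the formyl and trifluoromethyl groups. Gas phase, electronic energies, barriers from the separated molecules; the geometries come from B3LYP-D3(BJ)/def2-SVP. 8.2 kcal/mol at B3LYP-D3(BJ)/def2-SVP, 15.7 kcal/mol at ωB97M-V/def2-TZVP: this step's barrier moves by +7.5 kcal/mol between the two. Among the 3,831 steps of its class computed alike the median move is +6.7 kcal/mol; between +4.2 kcal/mol and +8.0 kcal/mol lie eight of ten: this step lies inside that span. What to allow for on a next step of this class computed alike: 2.5 kcal/mol around the barrier at B3LYP-D3(BJ)/def2-SVP with the class's median added, as in eight of ten or more of these steps. For this step the sum is 14.9 kcal/mol and the barrier at ωB97M-V/def2-TZVP 15.7 kcal/mol: 0.8 kcal/mol apart, within the allowance.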